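Start with the drawing: `C[Si:4](C)(C)[C@@H:3]1[CH:8]=[CH:1][CH:6]=[C:2]1F>>C[Si:4](C)(C)[C@:2]1(F)[CH:3]=[CH:8][CH:1]=[CH:6]1`. Each side holds a ring of five carbons. In the reactant C3 bears the trimethylsilyl group and one hydrogen. Its ring neighbour C2 bears the fluorine and no hydrogen. C2 and C6 share one double bond, and C1 and C8 share the other. On the right of the arrow C2 carries silicon and fluorine at once, while C3 keeps its hydrogen and has lost the silyl group. C3 and C2 are bonded to each other on both sides, so silicon moves only to the neighbouring ring carbon. The three methyl groups on silicon appear unchanged on both sides.

What must change can be read off as well. Si4-C2 forms and Si4-C3 breaks. C3-C8 rises to a double bond and C6-C1 rises to a double bond. C2-C6 drops to a single bond and C1-C8 drops to a single bond. No bond to fluorine forms or breaks.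

As drawn, from left to right, this step is a [1,5]-sigmatropic shift of a silyl group around a cyclopentadiene ring.

The drawing shows the two ends and nothing between them. Four things have to be known: how many stages the path has, whether the two bonds at silicon change in sequence, where the top of the path lies, and how high it is. Before any number, hear what would be expected from the structures alone.

The forecaster pictured silicon bridging the two adjacent ring carbons in a single three-centre arrangement. It reasoned that a large, soft silicon atom with low-lying empty orbitals could do this. The breaking bond and the forming bond should then change together. Neither should run ahead of the other. The path should have one smooth stage with no intermediate. The forecaster thought that moving fluorine from a diene carbon onto a carbon also bearing silicon would cost some stability. It expected this cost to pull the transition state somewhat toward the product side. It judged the bridge nearly symmetric by nature, so the transition state would still be central. The same fluorine was thought to put the barrier above that of a shift without it.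

Now for what can be checked. First the terms: the level is B3LYP-D3(BJ)/def2-SVP in the gas phase and the energies are given in electronic energy, unless something else is named; a barrier is counted from the minimum at the reactant end of the path. By bond order is meant the Wiberg bond order in the IAO basis.

How many stages, then, does the path have? The blind forecast that the path would run in one stage holds: the path has a single stage.

What are the atoms doing on the way up? Silicon and its two ring carbons are the place to look: at 49% of the stretch of the path in which the bonds change the electronic energy at B3LYP-D3(BJ)/def2-SVP in the gas phase is 19.5 kcal/mol above the minimum at the reactant end of the path, with Si4-C2 at 2.29 Å (bond order 0.28), Si4-C3 at 2.19 Å (0.44).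

Where, then, is the top? The transition state lies at 57% of the stretch of the path in which the bonds change. The blind forecast that the transition state would be central holds: judged by how far the bond changes have come, the transition state is central.

And how high is it? The calculation gives a barrier in electronic energy above the minimum at the reactant end of the path at B3LYP-D3(BJ)/def2-SVP in the gas phase that comes to 20.2 kcal/mol. Beside that figure stands a barrier in electronic energy above the minimum at the reactant end of the path at ωB97M-V/def2-TZVP//B3LYP-D3(BJ)/def2-SVP in the gas phase that comes to 18.8 kcal/mol. The blind forecast of 17.0 kcal/mol for the barrier in electronic energy above the minimum at the reactant end of the path at B3LYP-D3(BJ)/def2-SVP in the gas phase was 3.2 kcal/mol too low.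

Does one bond at silicon run on its own, or do both move as a pair? The blind forecast that the two bonds would change together along the path holds: along the path Si4-C3 and Si4-C2 change together. A sceptic wants the places behind that statement: where along the stretch does each bond stand at its own midway mark? Si4-C3 is half changed at 53% of the stretch of the path in which the bonds change; Si4-C2 is half changed at 57% of that stretch.

Beyond the top, the same two bonds are what to check, along with the energy: at 99% of the stretch of the path in which the bonds change the electronic energy at B3LYP-D3(BJ)/def2-SVP in the gas phase is 11.5 kcal/mol above the minimum at the reactant end of the path, with Si4-C2 at 2.00 Å (bond order 0.67), Si4-C3 at 2.63 Å (0.07).

At 99% of that stretch the path is not yet at its end: the energy there lies 2.6 kcal/mol above the minimum at the product end of the path. The step as a whole carries a reaction energy of 8.9 kcal/mol in electronic energy between the minima at the two ends of the path at B3LYP-D3(BJ)/def2-SVP in the gas phase.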